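On the left of `COC[C:5]#[N+:7][CH-:3]/[C:4](C1CC1)=[N:8]/C>>COC[c:5]1[n:8](C)[c:4](C2CC2)[cH:3][n:7]1`, C5 carries a methoxymethyl group and is triple-bonded to N7, which bears the formal plus charge. N7 is joined to C3, a carbon with one hydrogen and the formal minus charge. C3 is joined to C4, which carries a cyclopropyl ring and is double-bonded to N8. N8 carries a methyl group. So the carbon with the methoxymethyl group stands at one end of an open chain of five atoms, and the nitrogen with the methyl group stands at the other. The new bond C5-N8 closes a five-membered ring of C5, N7, C3, C4 and N8. As drawn on the right, C3-C4 rises to a double bond, C4-N8 drops to a single bond and C5-N7 drops from a triple to a double bond. The cyclopropyl ring is still there in the product, and so are the methyl and methoxymethyl groups.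

The step drawn here, read from left to right, is a ring closure of a C-imidoyl nitrile ylide to an imidazole.

For someone planning a route, two questions come up. How high is the barrier to closing C5-N8, and how much energy does the whole step release? And how far do those two numbers differ from one level of theory to another on the same structures?

The saddle point and the minima on both sides were optimised at B3LYP-D3(BJ)/def2-SVP, and each other level here is a single point on those geometries. What follows is electronic energy at B3LYP-D3(BJ)/def2-SVP in the gas phase, with each barrier counted from the reactant at its lowest located minimum, wherever nothing else is named. The ring closure starts with a barrier of 2.4 kcal/mol above the reactant at its lowest located minimum, in electronic energy at B3LYP-D3(BJ)/def2-SVP in the gas phase. The whole step comes out with a reaction energy of -61.9 kcal/mol between the reactant and the product, each at its lowest located minimum, in electronic energy at B3LYP-D3(BJ)/def2-SVP in the gas phase.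

Three of the other levels share a functional and differ in basis set. The first of them puts the ring closure at a barrier of 2.7 kcal/mol above the reactant at its lowest located minimum, in electronic energy at M06-2X/6-31G(d)//B3LYP-D3(BJ)/def2-SVP in the gas phase. Its figure for the whole step is a reaction energy of -69.6 kcal/mol between the reactant and the product, each at its lowest located minimum, in electronic energy at M06-2X/6-31G(d)//B3LYP-D3(BJ)/def2-SVP in the gas phase. Going from B3LYP-D3(BJ)/def2-SVP to M06-2X/6-31G(d)//B3LYP-D3(BJ)/def2-SVP, in electronic energy in the gas phase, moves the barrier, counted from the reactant at its lowest located minimum, by 0.3 kcal/mol: the two values count as about the same.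

The second of the three has a barrier of 2.5 kcal/mol above the reactant at its lowest located minimum, in electronic energy at M06-2X/6-311+G(d,p)//B3LYP-D3(BJ)/def2-SVP in the gas phase. For reactant to product it has a reaction energy of -67.5 kcal/mol between the reactant and the product, each at its lowest located minimum, in electronic energy at M06-2X/6-311+G(d,p)//B3LYP-D3(BJ)/def2-SVP in the gas phase. Going from B3LYP-D3(BJ)/def2-SVP to M06-2X/6-311+G(d,p)//B3LYP-D3(BJ)/def2-SVP, in electronic energy in the gas phase, moves the barrier, counted from the reactant at its lowest located minimum, by 0.1 kcal/mol: the two values count as about the same.

The third shows a barrier of 2.6 kcal/mol above the reactant at its lowest located minimum, in electronic energy at M06-2X/def2-TZVP//B3LYP-D3(BJ)/def2-SVP in the gas phase. Its whole step stands at a reaction energy of -67.0 kcal/mol between the reactant and the product, each at its lowest located minimum, in electronic energy at M06-2X/def2-TZVP//B3LYP-D3(BJ)/def2-SVP in the gas phase. Going from B3LYP-D3(BJ)/def2-SVP to M06-2X/def2-TZVP//B3LYP-D3(BJ)/def2-SVP, in electronic energy in the gas phase, moves the barrier, counted from the reactant at its lowest located minimum, by 0.2 kcal/mol: the two values count as about the same.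

The remaining two levels share a second functional and again differ in basis set. The first of this pair has a barrier of 2.4 kcal/mol above the reactant at its lowest located minimum, in electronic energy at ωB97X-D/def2-SVP//B3LYP-D3(BJ)/def2-SVP in the gas phase. Its figure for the whole step is a reaction energy of -70.5 kcal/mol between the reactant and the product, each at its lowest located minimum, in electronic energy at ωB97X-D/def2-SVP//B3LYP-D3(BJ)/def2-SVP in the gas phase. Going from B3LYP-D3(BJ)/def2-SVP to ωB97X-D/def2-SVP//B3LYP-D3(BJ)/def2-SVP, in electronic energy in the gas phase, moves the barrier, counted from the reactant at its lowest located minimum, by 0.0 kcal/mol: the two values count as about the same.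

The other member of the pair shows a barrier of 2.0 kcal/mol above the reactant at its lowest located minimum, in electronic energy at ωB97X-D/def2-TZVP//B3LYP-D3(BJ)/def2-SVP in the gas phase. From reactant to product it has a reaction energy of -67.2 kcal/mol between the reactant and the product, each at its lowest located minimum, in electronic energy at ωB97X-D/def2-TZVP//B3LYP-D3(BJ)/def2-SVP in the gas phase. Going from B3LYP-D3(BJ)/def2-SVP to ωB97X-D/def2-TZVP//B3LYP-D3(BJ)/def2-SVP, in electronic energy in the gas phase, moves the barrier, counted from the reactant at its lowest located minimum, by 0.4 kcal/mol: the two values count as about the same.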